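`CC(N)[CH:6](N)[OH:9]>>CC(N)[C:6](N)=[O:9].[H][H]` is the first reaction; `[OH:5][CH3:10].C=[CH:13][OH:11]>>[O:5]=[CH2:10].[OH2:11].C=[CH2:13]` is the second reaction. Between the lone diamino alcohol that sheds dihydrogen and the pair of methanol and ethenol that ends as formaldehyde, water and ethene, which has the higher barrier, and what happens to the gap between them on the way from electronic energy to free energy?

A careful reader takes nothing on trust, and the drawings come up for inspection atom by atom. The diamino alcohol is drawn as `CC(N)[CH:6](N)[OH:9]`, a chain of three carbons. One end is a methyl group. The middle carbon bears an amino group and a hydrogen. The other end is C6, and C6 carries four things: the middle carbon, a second amino group, the hydrogen H6 and the oxygen O9. O9 carries H9, and the two atoms are the hydroxyl group of the molecule. H6 and H9 therefore stand on neighbouring atoms, with the bond between C6 and O9 lying between them.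

Four bonds change in this drawing. C6-H6 breaks. O9-H9 breaks. H9-H6 forms, and it is the one new bond of the step. C6-O9 rises to a double bond. At the transition state the reacting atoms C6, H6, H9 and O9 form a ring of four atoms. The methyl group, the middle carbon and both amino groups stay attached where they were. What stands at the end is `CC(N)[C:6](N)=[O:9]`, an amide in which C6 keeps its amino group and is doubly bonded to O9, beside `[H][H]`, a free hydrogen molecule. The count is easy to check: ten hydrogens go in, eight stay on the amide, and two leave. One molecule has become two, and a carbon-oxygen double bond exists that was absent at the start.

The second reaction needs two partners. Methanol, `[OH:5][CH3:10]`, has C10 bound to O5 and to H10, and C10 also bears two further hydrogens. O5 carries H5. Ethenol, `C=[CH:13][OH:11]`, has a carbon-carbon double bond. C13 is one end of that double bond, and it bears one hydrogen and the hydroxyl oxygen O11.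

Six bonds change here. C10-H10 breaks. O5-H5 breaks. C13-O11 breaks. H10-C13 forms. H5-O11 forms. C10-O5 rises to a double bond. Following the hydrogens settles where each one goes: H10 moves from C10 to C13, and H5 moves from O5 to O11. At the transition state C10, O5, H5, O11, C13 and H10 form a ring of six atoms. Three molecules come out: formaldehyde, `[O:5]=[CH2:10]`, in which C10 is doubly bonded to O5; water, `[OH2:11]`, in which O11 has its own hydrogen and the former H5; and ethene, `C=[CH2:13]`, in which C13 bears the former H10 where it bore O11. Three carbons, two oxygens and eight hydrogens go in, and three carbons, two oxygens and eight hydrogens come out.

Now the two drawings side by side. In each, a carbon bearing a hydroxyl group gives up one hydrogen from carbon and one from oxygen, and that carbon and that oxygen end doubly bonded. In each, more molecules leave than enter. From there the two reactions part. In the first reaction the two departing hydrogens bond to each other and leave as one molecule. In the second reaction each goes to a different atom of ethenol, and a carbon-oxygen bond of ethenol breaks as well. The first reaction contains nitrogen in two amino groups; the second contains only carbon, oxygen and hydrogen. The ring of reacting atoms at the transition state has four members in the first reaction and six in the second. The drawings show further differences besides these, and one count stands out among them. Reading what goes in and what moves, two molecules go into the second reaction, one into the first reaction; in both a hydrogen is among the atoms whose bonds form or break.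

The level is ωB97M-V/def2-TZVP on geometries from B3LYP-D3(BJ)/def2-SVP in the gas phase throughout; the first reaction's barriers are counted from the minimum at the reactant end of the path, the second's from the separated molecules. Zero-point and thermal terms come from a frequency calculation at B3LYP-D3(BJ)/def2-SVP, at 298.15 K. The first reaction's barrier in kcal/mol: electronic energy 69.8; with zero-point energy 63.5; enthalpy 63.3; free energy (harmonic, 1 atm) 63.6; free energy (low modes after Grimme, 1 M) 63.7. The second reaction's barrier in kcal/mol: electronic energy 84.2; with zero-point energy 79.8; enthalpy 79.0; free energy (harmonic, 1 atm) 90.9; free energy (low modes after Grimme, 1 M) 89.0.

Count the molecules on the left of each arrow again: one in the first reaction, two in the second. At 298.15 K a move of the standard state from 1 atm to 1 M takes 1.9 kcal/mol (RT ln 24.46) off a free-energy barrier where two molecules become one saddle point, as in the second reaction; where one species goes in, as in the first reaction, it changes nothing. The low modes' treatment after Grimme moves the first reaction's barrier by about +0.1 and the second's by about +0.1 kcal/mol in the last step, apart from the standard state.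

Hydrogens move in both drawings, and the check starts there: with zero-point energy the first reaction's barrier changes by -6.3 and the second reaction's by -4.4 kcal/mol: the lower step, by 1.9 kcal/mol, is the first reaction's. Now the lone diamino alcohol against the methanol and ethenol pair: in electronic energy the second reaction's barrier is the higher by 14.4 kcal/mol, in free energy (low modes after Grimme, 1 M) by 25.3 kcal/mol: the gap has grown by 10.9 kcal/mol. The diamino alcohol loses two hydrogens as dihydrogen, and methanol passes two hydrogens to ethenol. Zero-point energy changes the first reaction's barrier less the second's by -1.9, the step to enthalpy by +0.6, the step to free energy by -11.6 and the last step by +2.0 kcal/mol: -10.9 kcal/mol in all, from -14.4 kcal/mol in electronic energy to -25.3 kcal/mol in free energy (low modes after Grimme, 1 M); a plus raises the first reaction's barrier against the second's. Of the four steps the step to free energy moves the gap most; what the step to free energy gives, the last step takes back in part.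

Two molecules enter on one side and one on the other: from enthalpy to free energy (harmonic, 1 atm) the second reaction's barrier shifts by +11.9 and the first reaction's by +0.3 kcal/mol; 11.6 kcal/mol lies between the two steps, and the higher one is the second reaction's. The diamino alcohol is still one structure at its saddle point: of the first reaction's step of +0.3 kcal/mol from enthalpy to free energy (harmonic, 1 atm), translation gives 0.0, rotation 0.0, the vibrations +0.3 kcal/mol. Methanol and ethenol become one structure at their saddle point: of the second reaction's step of +11.9 kcal/mol from enthalpy to free energy (harmonic, 1 atm), translation gives +10.4, rotation +4.3, the vibrations -2.8 kcal/mol. Across both drawings, translation and rotation, the motion of whole molecules, move the second reaction's barrier by +14.7 and the first reaction's by 0.0 kcal/mol: in the second reaction the vibrations give back a part of what the lost motion costs. For the diamino alcohol beside methanol and ethenol, as in 100 of 100 pairs of this kind, the reaction from two molecules has the higher step from enthalpy to free energy. At the saddle point the two partners are one structure: what were free motions of two whole molecules are vibrations of one; that costs entropy, and so free energy at 298.15 K.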